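Take the structures as drawn: `O=[C:9]1[C@H:6]2[C@H](Br)C[C@H:2]([CH:4]=[CH:1]2)[O:5]1>>O=[C:9]=[O:5].Br[C@@H]1C[CH:2]=[CH:4][CH:1]=[CH:6]1`. In the reactant, C9 carries a carbonyl oxygen and is joined to C6 and to O5, and O5 is joined in turn to C2. An ester bridge therefore spans C2 and C6. A second bridge between the same two carbons is the double bond C1-C4, with C4 on C2 and C1 on C6. The third bridge has two carbons: a methylene group on C2 and a carbon bearing bromine on C6. The bromine thus stands one atom away from C6, which is an end of a bond that has to go.

What must change? C6-C9 breaks and C2-O5 breaks. C1-C4 drops to a single bond, while C6-C1 and C4-C2 each rise to a double bond, and O5-C9 rises to a double bond. The carbon bearing bromine keeps its bonds as drawn. What stays behind is `Br[C@H]1C=CC=CC1`, a six-membered ring with bromine on it.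

As drawn, from left to right, this step is a retro-Diels-Alder loss of carbon dioxide from the bicyclic adduct of a 2-pyrone and an alkene.

Two things have to be known: how high is the saddle point, and how much does that height depend on the level? The saddle point and the minima on both sides were optimised at B3LYP-D3(BJ)/def2-SVP in the gas phase. The other two levels, B3LYP-D3(BJ)/6-31G(d) and PBE0-D3(BJ)/def2-TZVP, are single points on those geometries. Unless the sentence names something else, read every energy as electronic energy at B3LYP-D3(BJ)/def2-SVP in the gas phase and every barrier as measured from the reactant at its lowest located minimum.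

What does the level whose name differs only in the basis set do to the barrier? From B3LYP-D3(BJ)/def2-SVP to B3LYP-D3(BJ)/6-31G(d)//B3LYP-D3(BJ)/def2-SVP the barrier, counted from the reactant at its lowest located minimum, moves by 0.8 kcal/mol: the two values count as about the same; both barriers are in electronic energy in the gas phase. And the level whose name differs in both parts? From B3LYP-D3(BJ)/def2-SVP to PBE0-D3(BJ)/def2-TZVP//B3LYP-D3(BJ)/def2-SVP the barrier, counted from the reactant at its lowest located minimum, rises by 3.7 kcal/mol; both barriers are in electronic energy in the gas phase.

That leaves the heights themselves, with the geometry's own level at the head of the same order. Keeping the structures of the saddle point and of the minima on both sides as B3LYP-D3(BJ)/def2-SVP gave them, the barrier in electronic energy above the reactant at its lowest located minimum in the gas phase is 30.6 kcal/mol at B3LYP-D3(BJ)/def2-SVP, 29.8 kcal/mol at B3LYP-D3(BJ)/6-31G(d) and 34.3 kcal/mol at PBE0-D3(BJ)/def2-TZVP.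

One question remains: where do the products of the whole step lie against the reactant? The calculation arrives at a -7.3 kcal/mol reaction energy between the separate, relaxed molecules of the two sides, in electronic energy at B3LYP-D3(BJ)/def2-SVP in the gas phase. The same order of levels brings a -6.2 kcal/mol reaction energy between the separate, relaxed molecules of the two sides, in electronic energy at B3LYP-D3(BJ)/6-31G(d)//B3LYP-D3(BJ)/def2-SVP in the gas phase, and then a -4.0 kcal/mol reaction energy between the separate, relaxed molecules of the two sides, in electronic energy at PBE0-D3(BJ)/def2-TZVP//B3LYP-D3(BJ)/def2-SVP in the gas phase.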